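`C/[N+:2]([CH2-:8])=[CH:9]\C#N.COC[C:1]#[CH:3]`

The reaction as drawn puts a cyano group on C9, a methyl group on N2 and a methoxymethyl group on C1, while C3 and C8 bear hydrogen alone: `C/[N+:2]([CH2-:8])=[CH:9]\C#N.COC[C:1]#[CH:3]>>COC[C:1]1=[CH:3][CH2:8][N:2](C)[C@H:9]1C#N`. The step drawn here, read from left to right, is a 1,3-dipolar cycloaddition of an azomethine ylide to an alkyne.

What is the azomethine ylide made of? In `C/[N+:2]([CH2-:8])=[CH:9]\C#N` the central atom N2 bears a formal positive charge and the methyl group. It is doubly bonded to C9, which holds one hydrogen and the cyano group, and singly bonded to C8, a methylene end with a formal negative charge. The chain of C8, N2 and C9 is the three-atom unit that reacts.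

What is the alkyne? In `COC[C:1]#[CH:3]` a triple bond joins C1 and C3. C3 is the terminal carbon and holds one hydrogen. C1 holds the methylene carbon of the methoxymethyl group, and the oxygen of that group is bonded to this methylene carbon.

Which bonds are made? Two new bonds form: C9-C1 joins the cyano-bearing carbon to the alkyne carbon with the methoxymethyl group, and C8-C3 joins the methylene end to the terminal alkyne carbon. C1-C3, a triple bond in the reactant, is a double bond in the product, and N2-C9 drops from a double bond to a single bond.

What is new in `COC[C:1]1=[CH:3][CH2:8][N:2](C)[C@H:9]1C#N`? A five-membered ring of C1, C3, C8, N2 and C9, closed by those two bonds, with its one double bond between C1 and C3. N2 is now a neutral nitrogen holding its methyl group, and C9, a stereocentre as drawn, holds hydrogen and the cyano group.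

Electronic energies in the gas phase, barriers from the complex of the two partners; both levels on geometries from B3LYP-D3(BJ)/def2-SVP. The barriers here count from the complex to which the two molecules first bind: at B3LYP-D3(BJ)/def2-SVP it lies 6.6 kcal/mol below them, and from them the barrier would read -1.9 kcal/mol, a negative number. The depth of the complex is no sharp number here: in a double-zeta basis close partners borrow each other's basis functions, and that lowers both the complex and the transition state by a few kcal/mol against the separated molecules.

The barrier of this step: 4.7 kcal/mol at B3LYP-D3(BJ)/def2-SVP; 6.0 kcal/mol at ωB97M-V/def2-TZVP; the move, +1.3 kcal/mol. That move has a median of +1.1 kcal/mol in its class (137 steps computed alike) and runs from 0.0 kcal/mol to +1.7 kcal/mol in eight of ten: this step lies inside that span. For a next step of this class computed alike: add the class's median to the barrier at B3LYP-D3(BJ)/def2-SVP and allow for 1.1 kcal/mol: in eight of ten or more of these steps the sum lay that near the barrier at ωB97M-V/def2-TZVP. For this step too the sum came within the allowance: 5.8 kcal/mol, 0.2 kcal/mol from its barrier at ωB97M-V/def2-TZVP; with nothing added the two barriers lie 1.3 kcal/mol apart; this step is one of the 137 steps counted.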